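Which bonds have to be made and broken, named by their atom labels, in `CC(=O)[CH:8]=[N+:5]=[N-:9].CC[C:4](C)=[CH2:2]>>CC[C@:4]1(C)[N:9]=[N:5][C@@H:8](C(C)=O)[CH2:2]1`?

As drawn, from left to right, this step is a 1,3-dipolar cycloaddition of a diazo compound to an alkene.

Two bonds form: C8-C2 and N9-C4. No bond breaks outright. C8-N5 drops to a single bond, and C2-C4 drops to a single bond. N5-N9 is drawn as a double bond on both sides of the arrow.

The diazo compound supplies a chain of three reacting atoms: C8, N5 and N9. C8 carries one hydrogen and an acetyl group, whose carbonyl carbon is bonded directly to C8. N5 is the middle atom of the chain, double-bonded to both neighbours, and bears a formal positive charge. N9 is the end atom, bonded to N5 alone, and bears a formal negative charge. The molecule as drawn is neutral overall.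

The alkene supplies two reacting atoms, C2 and C4, joined by a double bond. C2 is a methylene end, with two hydrogens and no other substituent. C4 carries a methyl group and an ethyl group, and no hydrogen. The acetyl, methyl and ethyl groups stand outside the reacting atoms, and none of their own bonds changes. C8 bonds to the methylene end, and N9 bonds to the substituted carbon.

The product holds a new ring of five atoms: C2, C4, N9, N5 and C8. C8 now bears its hydrogen, the acetyl group, N5 and C2. C4 bears the methyl group, the ethyl group, N9 and C2. C2 is a ring methylene between them. The formal charges are gone, and C4 and C8 are drawn as stereocentres.

B3LYP-D3(BJ)/def2-SVP, gas phase, for energies, geometries and harmonic frequencies alike; in this class two molecules meet at the saddle point, and both barriers count from the separated molecules.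

The energy that vibrations keep at absolute zero, the zero-point energy, differs between starting point and saddle point: that difference is added.

16.1 kcal/mol in electronic energy, 17.2 kcal/mol with zero-point energy: a correction of +1.1 kcal/mol.

Four in five of 641 counted reactions of the class show a correction from +1.2 kcal/mol to +2.0 kcal/mol, median +1.6 kcal/mol.

Adding 1.6 kcal/mol to the electronic barrier of each of these reactions gave the one with zero-point energy to within 0.4 kcal/mol in at least four cases in five: the margin to keep.

Here: 16.1 kcal/mol plus 1.6 kcal/mol makes 17.7 kcal/mol, against 17.2 kcal/mol computed: 0.5 kcal/mol apart, outside the margin.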